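How many ways can `C/[N+:8]([CH2-:7])=[CH:9]/[C:2](C)=O` add to `C[CH:4]=[CH2:1]`, and how do their barriers compare?

Start with the bonds that have to be made. The dipole has two carbon ends, C7 and C9, joined through N8, and the alkene offers C1 and C4. Two new carbon-carbon bonds form, and C1-C4 and N8-C9 each drop to a single bond. Which end goes to which? C9 carries the acetyl group and C4 carries the methyl group: these are the two substituted carbons. One pairing makes C9-C1 and C7-C4, leaving the substituted carbons apart: `C/[N+:8]([CH2-:7])=[CH:9]/[C:2](C)=O.C[CH:4]=[CH2:1]>>C[N:8]1[CH2:7][C@@H:4](C)[CH2:1][C@H:9]1[C:2](C)=O`. The other makes C9-C4 and C7-C1, leaving them bonded: `C/[N+:8]([CH2-:7])=[CH:9]/[C:2](C)=O.C[CH:4]=[CH2:1]>>C[N:8]1[CH2:7][CH2:1][C@@H:4](C)[C@H:9]1[C:2](C)=O`. Either way the product is a ring of five atoms with one nitrogen in it.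

Each pairing comes in two shapes: endo, where the methyl group on the alkene points to the side of the dipole's middle atom, and exo, where it points away. That makes four paths: exo and endo with the substituted carbons apart, exo and endo with them bonded. The endo products are drawn `CC(=O)[C@H]1C[C@H](C)CN1C` for the apart pairing and `CC(=O)[C@@H]1[C@@H](C)CCN1C` for the bonded one.

The bond orders are of Wiberg's kind, in the IAO basis, at B3LYP-D3(BJ)/def2-SVP. With that in hand, there are three questions. How far has each new bond come at each transition state? What barrier does each path have? Can the calculation separate the paths?

Take the apart pairing in its exo shape. The optimised structure has 2.49 Å for C9-C1 and 2.22 Å for C7-C4 at the transition state of the exo substituted carbons apart path. Here C9-C1 has made 25% of its change in bond order, and C7-C4 has made 36% of its change in bond order.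

The energies enter now, with one convention: what follows is electronic energy at ωB97M-V/def2-TZVP on geometries from B3LYP-D3(BJ)/def2-SVP in the gas phase, with each barrier counted from the separated molecules, wherever nothing else is named. This path has a barrier of 5.9 kcal/mol in electronic energy above the separated molecules at ωB97M-V/def2-TZVP//B3LYP-D3(BJ)/def2-SVP in the gas phase on the exo substituted carbons apart path.

Turn to the bonded pairing, still exo. Its saddle point shows 2.70 Å for C9-C4 and 2.13 Å for C7-C1 at the transition state of the exo substituted carbons bonded path. At this point C9-C4 has made 20% of its change in bond order, while C7-C1 has made 40% of its change in bond order. The path comes to a barrier of 6.0 kcal/mol in electronic energy above the separated molecules at ωB97M-V/def2-TZVP//B3LYP-D3(BJ)/def2-SVP in the gas phase on the exo substituted carbons bonded path.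

Now the endo shapes. With the substituted carbons apart, the computed structure has 2.50 Å for C9-C1 and 2.21 Å for C7-C4 at the transition state of the endo substituted carbons apart path. There C9-C1 has made 24% of its change in bond order, and C7-C4 has made 36% of its change in bond order. This path shows a barrier of 7.4 kcal/mol in electronic energy above the separated molecules at ωB97M-V/def2-TZVP//B3LYP-D3(BJ)/def2-SVP in the gas phase on the endo substituted carbons apart path.

With the substituted carbons bonded, the saddle point has 2.53 Å for C9-C4 and 2.20 Å for C7-C1 at the transition state of the endo substituted carbons bonded path. Here C9-C4 has made 23% of its change in bond order, and C7-C1 has made 37% of its change in bond order. The path has a barrier of 6.7 kcal/mol in electronic energy above the separated molecules at ωB97M-V/def2-TZVP//B3LYP-D3(BJ)/def2-SVP in the gas phase on the endo substituted carbons bonded path.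

What of the two exo paths, side by side? The barrier in electronic energy above the separated molecules at ωB97M-V/def2-TZVP//B3LYP-D3(BJ)/def2-SVP in the gas phase of the exo substituted carbons apart path and that of the exo substituted carbons bonded path lie 0.1 kcal/mol apart, which counts as about the same. The exo substituted carbons apart path and the exo substituted carbons bonded path lie too close to name a winner.

And the exo and endo shapes of each pairing? For the apart pairing, the barrier in electronic energy above the separated molecules at ωB97M-V/def2-TZVP//B3LYP-D3(BJ)/def2-SVP in the gas phase on the exo substituted carbons apart path, 5.9 kcal/mol, is lower than that on the endo substituted carbons apart path, 7.4 kcal/mol. For the bonded pairing, the barrier in electronic energy above the separated molecules at ωB97M-V/def2-TZVP//B3LYP-D3(BJ)/def2-SVP in the gas phase on the exo substituted carbons bonded path, 6.0 kcal/mol, and that on the endo substituted carbons bonded path, 6.7 kcal/mol, are about the same. Over the four paths the calculation finds a range of 1.5 kcal/mol between the lowest and the highest value of the barrier in electronic energy above the separated molecules at ωB97M-V/def2-TZVP//B3LYP-D3(BJ)/def2-SVP in the gas phase in the series.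

Where do the transition states lie along their paths? The transition state is early in all four paths. Which new bond has come further on the exo substituted carbons bonded path? C7-C1 is further along than C9-C4 at the transition state of the exo substituted carbons bonded path.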